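`C[N+:8](C)([CH2:3][C:2](C(F)(F)C(F)(F)F)=[CH2:1])[O-:7]>>C[N:8](C)[O:7][CH2:1][C:2](C(F)(F)C(F)(F)F)=[CH2:3]`

`CCC(=O)[C:2](=[CH2:1])[CH2:3][N+:8](C)(C)[O-:7]>>CCC(=O)[C:2]([CH2:1][O:7][N:8](C)C)=[CH2:3]`

As drawn, from left to right, either reaction is a [2,3]-Meisenheimer rearrangement of an allylic amine oxide.

The single change between the two structures is the group on C2: a pentafluoroethyl group in the pentafluoroethyl member, a propanoyl group in the propanoyl member. The rest of each reactant is identical. Each reactant is a neutral molecule with two formal charges: N8 is positive and carries two methyl groups, O7 and C3, and O7 is negative. C3 is a methylene carbon joined to C2, and C2 is joined by a double bond to the terminal methylene carbon C1. In both reactions the new bond C1-O7 forms and the bond C3-N8 breaks in the same step. C1-C2 drops to a single bond and C2-C3 rises to a double bond. The nitrogen-oxygen bond stays. C2 neither gains nor loses a neighbour: the changed group sits on this central atom, next to C1, which gains oxygen, and next to C3, which loses nitrogen. In the pentafluoroethyl member the group is joined to C2 through a carbon bearing two fluorines and a trifluoromethyl group; in the propanoyl member it is joined through the carbonyl carbon, which bears an ethyl group. Each product carries no formal charge: O7 links N8, with its two methyl groups, to C1, and C3 is the terminal methylene carbon of the alkene.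

All barriers here are electronic energies in the gas phase; both members' barriers are counted from the reactant at its lowest located minimum; both levels use one set of geometries, optimised at B3LYP-D3(BJ)/def2-SVP; at 1.0 kcal/mol or less a gap counts as too close to call. At B3LYP-D3(BJ)/def2-SVP the barrier is 9.5 kcal/mol for the pentafluoroethyl member and 10.0 kcal/mol for the propanoyl member: 0.5 kcal/mol apart, and so too close to call. The pentafluoroethyl member comes to a barrier of 18.8 kcal/mol at ωB97M-V/def2-TZVP, the propanoyl member to one of 17.3 kcal/mol; the gap is 1.5 kcal/mol, and the lower barrier is the propanoyl member's. With the change of level the pentafluoroethyl member's barrier moves by +9.3 kcal/mol and the propanoyl member's by +7.3 kcal/mol; the gap between the two, counted as the propanoyl member's barrier less the pentafluoroethyl member's, changes from +0.5 kcal/mol to -1.5 kcal/mol, by 2.0 kcal/mol. Taking the counted pairs of the class together, 196 pairs of 103 reactions, by size, the median move is 10.5 kcal/mol for a barrier and 1.1 kcal/mol for a gap, and eight gaps of ten move by 2.6 kcal/mol or less; 110 of the pairs have a gap that is called at B3LYP-D3(BJ)/def2-SVP: at ωB97M-V/def2-TZVP the order is kept in 96 of these, turned round in none and too close to call in 14; the class's count takes in this pair too. Where a further pair of the class comes in, the estimate of the gap at ωB97M-V/def2-TZVP is the gap at B3LYP-D3(BJ)/def2-SVP, to within 2.6 kcal/mol in eight cases of ten; against a gap's 1.1 kcal/mol, a barrier's own median move is 10.5 kcal/mol: twice as much or more; none of these numbers says how accurate either level is. The gap of this pair moves by 2.0 kcal/mol, which lies within the 2.6 kcal/mol that covers eight cases of ten; the order of the two is too close to call at B3LYP-D3(BJ)/def2-SVP and called at ωB97M-V/def2-TZVP, with the propanoyl member the lower.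

How often such an estimate holds was counted on some computed cases of the class; for further cases it may hold less often.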